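The forecaster in this case could see the structures, the bonds that change, the level, the medium and what was asked. It could see no number from the calculation. The reaction as drawn is `CCOC(=O)[C:10]1=[C:9](C(=O)OC)[C:7](=[O:8])[C:4](=[O:1])[O:5]1>>CCOC(=O)[C:10]([C:9](C(=O)OC)=[C:7]=[O:8])=[O:5].[C-:4]#[O+:1]`. As drawn, from left to right, this step is a loss of carbon monoxide from a furan-2,3-dione to an alpha-oxoketene.

The reactant holds a five-membered ring. Its members are O5, C4, C7, C9 and C10. C4 carries O1, C7 carries O8, and the two ester groups stand on C9 and C10. In the drawn step O5-C4 and C4-C7 break, and C4 leaves with O1 as carbon monoxide. The remaining atoms open into a chain: O5-C10 rises to a double bond, C7-C9 rises to a double bond, and C9-C10 drops to a single bond, while in the departing carbon monoxide C4-O1 rises to a triple bond.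

The forecaster reasoned that the products would lie near the reactant in free energy. It expected a large entropy gain from the release of carbon monoxide. The forecaster judged from this what height the barrier should have and settled on a figure. For the two breaking bonds, the forecaster reasoned that the link between the two carbonyl carbons C4 and C7 would be weak to begin with. It thought that the C7-O8 carbonyl would already be polarised toward the ketene. C4-C7 was therefore expected to stretch well beyond a bonded distance. The forecaster argued that lone-pair donation from O5 into the forming carbonyl at C10 would let O5-C4 lengthen at small cost. That bond was expected to be only moderately elongated. The forecaster expected the transition state to sit near the middle of the path.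

The calculation locates a saddle point with a single imaginary frequency of 249i cm-1, and the path runs in one stage. The carbon-oxygen bond runs from O5-C4 at 1.41 Å at the reactant end of the path to O5-C4 at 2.08 Å at the transition state. The forecast of 1.70 Å for O5-C4 came out 0.38 Å too short. The carbon-carbon bond runs from C4-C7 at 1.56 Å at the reactant end of the path to C4-C7 at 2.07 Å at the transition state. The forecast of 2.05 Å for C4-C7 came out 0.02 Å too short, which counts as a hit. In the motion of the saddle point itself, O5-C4 makes up 36% of the stretching of the two breaking bonds in the imaginary mode, and C4-C7 makes up 64% of the stretching of the two breaking bonds in the imaginary mode.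

The next question concerns the electronic state of these bonds, and here the bond orders are of Wiberg's kind, in the IAO basis and the charges are IAO charges. The bond order of C4-C7 at the transition state, 0.37, is larger than that of O5-C4, 0.24. O5-C4 stands at 75% of its change in bond order at the transition state, and C4-C7 stands at 57% of its change in bond order. The two breaking bonds have made 66% of their change in bond order on average, with a synchronicity of 0.87 at the transition state. O5-C4 is further along than C4-C7 at the transition state. Elsewhere in the ring the saddle point has a bond order of 1.64 for O5-C10 at the transition state, a bond order of 1.35 for C7-C9 and a bond order of 1.16 for C9-C10. The blind forecast that the transition state would be central does not hold: this is a late transition state.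

That leaves the energies. The level is B3LYP-D3(BJ)/def2-SVP in the gas phase and the energies are given in free energy (harmonic, 1 M), unless something else is named; a barrier is counted from the reactant at its lowest located minimum. The balance of the step is a reaction energy of 1.5 kcal/mol in free energy (harmonic, 1 M) between the separate, relaxed molecules of the two sides at B3LYP-D3(BJ)/def2-SVP in the gas phase. For the climb, the calculation offers a 23.3 kcal/mol barrier in free energy (harmonic, 1 M) above the reactant at its lowest located minimum at PBE0-D3(BJ)/def2-TZVP//B3LYP-D3(BJ)/def2-SVP in the gas phase. Beside it stands a 16.3 kcal/mol barrier in free energy (harmonic, 1 M) above the reactant at its lowest located minimum at B3LYP-D3(BJ)/def2-TZVP//B3LYP-D3(BJ)/def2-SVP in the gas phase. Then comes a 19.6 kcal/mol barrier in free energy (harmonic, 1 M) above the reactant at its lowest located minimum at B3LYP-D3(BJ)/def2-SVP in the gas phase. The blind forecast of 32.0 kcal/mol for the barrier in free energy (harmonic, 1 M) above the reactant at its lowest located minimum at B3LYP-D3(BJ)/def2-SVP in the gas phase came out 12.4 kcal/mol too high. This step's reaction energy is better taken from ωB97M-V/def2-TZVP, which on the same geometries gives -5.5 kcal/mol in free energy. In free energy the step is therefore downhill, not uphill.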